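Start with the groups on the reacting atoms, all readable from the drawing: `[BH3-:8][NH3+:6].c1ccc(/[CH:9]=[N:7]/c2ccoc2)cc1>>[BH2:8][NH2:6].c1ccc([CH2:9][NH:7]c2ccoc2)cc1`.

As drawn, from left to right, this step is a transfer of two hydrogens from an amine borane to an imine.

Two molecules stand on the left. In the amine borane, boron B8 carries three hydrogens, H8 among them, and nitrogen N6 carries three hydrogens, H6 among them. B8 and N6 are bonded to each other, with the formal negative charge on B8 and the formal positive charge on N6. In the imine, carbon C9 carries a phenyl ring and one hydrogen. Its partner N7 has no hydrogen and is bonded to a furan ring, a five-membered ring with one oxygen. One ring carbon lies between the oxygen and the ring carbon that bears N7.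

Two molecules stand on the right as well. The larger one is a secondary amine: C9 now has two hydrogens, the former H8 and the one it had from the start, and N7 now has the former H6. The other is the boron-nitrogen product, in which B8 and N6 each have two hydrogens and neither atom has a formal charge.

Two bonds are new on the product side, H8-C9 and H6-N7. Two bonds are gone, B8-H8 and H6-N6. H8 passes from boron to carbon, and H6 passes from one nitrogen to the other. C9-N7 drops to a single bond.

One set of geometries, optimised at B3LYP-D3(BJ)/def2-SVP, serves both levels; by reaction energy is meant the difference between the separate, relaxed molecules of the two sides; all energies are electronic energies in the gas phase. This step's reaction energy reads -24.9 kcal/mol at B3LYP-D3(BJ)/def2-SVP and -24.2 kcal/mol at B3LYP-D3(BJ)/def2-TZVP, a shift of +0.7 kcal/mol. In this class, with 127 steps counted, the shift has a median of +1.1 kcal/mol, eight of ten from +0.5 kcal/mol to +1.8 kcal/mol; among those counted, this step lies inside that span. For a further step in this class, its reaction energy at B3LYP-D3(BJ)/def2-SVP plus 1.1 kcal/mol stands for the one at B3LYP-D3(BJ)/def2-TZVP; the margin is 0.7 kcal/mol, that span's farthest reach from its median; what the margin covers is the shift's spread among the counted steps, not the error of either level. This step by the rule: -24.9 kcal/mol plus 1.1 kcal/mol comes to -23.8 kcal/mol, where B3LYP-D3(BJ)/def2-TZVP gives -24.2 kcal/mol; the difference, 0.4 kcal/mol, is inside the margin.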